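`[Pd:5]([C@H:6]([CH2:3]c1c(=O)c(c(oc1)-c1ccc(cc1)S(=O)(C)=O)-c1cscc1)C(=O)OC)(<-[C:4]1N(CCN1c1c(C)cc(C)cc1C)c1c(C)cc(C)cc1C)[Cl:2]`

Beside Pd5 sits C6, a stereocentre in the drawing, which carries one hydrogen and a methyl ester and is bonded to C3; C3 in turn carries a pyranone ring, whose ketone carbon stands next to the point of attachment, with a thienyl group on the following ring carbon and a methylsulfonylphenyl group on the carbon after that, next to the ring oxygen: `[Pd:5]([C@H:6]([CH2:3]c1c(=O)c(c(oc1)-c1ccc(cc1)S(=O)(C)=O)-c1cscc1)C(=O)OC)(<-[C:4]1N(CCN1c1c(C)cc(C)cc1C)c1c(C)cc(C)cc1C)[Cl:2]>>[PdH:5]<-1([Cl:2])(<-[CH:3](c2coc(-c3ccc(S(C)(=O)=O)cc3)c(-c3cscc3)c2=O)=[CH:6]1C(=O)OC)<-[C:4]1N(c2c(C)cc(C)cc2C)CCN1c1c(cc(cc1C)C)C`. In kind, the step is a beta-hydride elimination at palladium. The ligands on Pd5 at the start include a dimesityl imidazolidinylidene carbene and chloride. The neural network potential OrbMol v2 yielded both geometries and energies. Arrows mark atoms through which ligands lend electrons to the metal, and arrows from neighbouring carbons stand for one side-on hold. In the end form the pyranone ring and the ester stay on their carbons, C3 keeps one hydrogen of its own, the carbene ring and its aryl groups stay unchanged, and Pd5 carries the former H3 alongside Cl2 and C4.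

Which atoms move? By the drawing, Pd5-H3 forms, and C3-H3 breaks; C3 joins Pd5 as part of the bound alkene. What does the drawing leave open about H3 before it moves? Though it is not drawn, at the start H3 and C3 are already held by Pd5, an agostic contact. Which partners face each other across the metal? On Pd5, C6 lies opposite C4 at the start and the former H3 opposite Cl2 at the end; rearranged forms were not examined. How do the ring and the ester stand about the new carbon-carbon link? At the end the two groups on the bound alkene stand on opposite sides of the double bond.

How far has H3 travelled by the top of the climb? At the outset C3-H3 is 1.25 Å, at the top 1.65 Å, and Pd5-H3 is 1.55 Å at the top and 1.53 Å at the finish. Does the metal keep C3 within reach? At the outset Pd5-C3 is 2.23 Å, at the top 2.20 Å, and the angle C3-H3-Pd5 is 87° at the top and 64° at the finish. What happens to the link between the carbons? At the outset C6-C3 is 1.47 Å, at the top 1.41 Å, at the finish 1.37 Å. How does C6 respond on the metal? At the top Pd5-C6 is 2.13 Å; it is 2.05 Å at the outset and 2.24 Å at the finish. What do the carbene and the chloride do meanwhile? Pd5-Cl2 is 2.32 Å at the outset, 2.36 Å at the top and 2.42 Å at the finish, and Pd5-C4 comes to 2.01 Å at the top, against 2.04 Å at the outset and 1.99 Å at the finish.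

How tall is the climb, and where does it end? OrbMol v2 aims to copy ωB97M-V/def2-TZVPD, and a small network taught at this level on similar steps corrected the electronic energies. The figures below rest on that correction. Numbers mean gas-phase electronic energy, counted from the first minimum, save where noted. The step crosses a 1.7 kcal/mol barrier in electronic energy. The barrier rests on a single starting conformer. The same path carries a free energy barrier of 1.1 kcal/mol at 298 K and one atmosphere (low modes after Grimme). Thermal terms stem from the potential without the correction. The step ends 4.7 kcal/mol below its start in electronic energy, and the free energy of the step at 298 K comes to -4.2 kcal/mol. What bears on the reading of these figures? One barrier of the step, forward or back, is near the error of the method, and electronic energies include no zero-point energy, while a hydrogen moves in this step.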